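`O=[N+]([O-])/[CH:3]=[CH:7]/[CH:5]=[CH2:8].C1CC1[CH:4]=[O:9]>>O=[N+]([O-])[C@@H:3]1[CH:7]=[CH:5][CH2:8][O:9][C@H:4]1C1CC1`

`[CH2:3]=[CH:7][CH:5]=[CH2:8].C1CC1[CH:4]=[O:9]>>C1CC1[C@H:4]1[CH2:3][CH:7]=[CH:5][CH2:8][O:9]1`

As drawn, from left to right, either reaction is a hetero-Diels-Alder reaction of a diene with a heterodienophile.

Both reactions share one heterodienophile, cyclopropanecarbaldehyde, in which the carbonyl carbon C4 carries a cyclopropyl ring and a double bond to O9. They also share the four-carbon chain of the diene, C3, C7, C5 and C8, drawn with double bonds at C3-C7 and C5-C8 and a single bond at C7-C5. In both, two bonds form: C3-C4 and C8-O9. No bond breaks outright as drawn. C3-C7, C5-C8 and C4-O9 each drop to a single bond, and C7-C5 rises to a double bond. The one group that is changed stands on C3, an atom that gains a bond. The nitro member carries a nitro group there, on a butadiene chain; the hydrogen member carries a hydrogen, which makes its diene butadiene itself, with a methylene end at C3. Each product is a ring of six atoms, C3, C7, C5, C8, O9 and C4, with one oxygen, one double bond at C7-C5 and the cyclopropyl ring on C4. In the nitro member's product, C3 bears the nitro group and both C3 and C4 are stereocentres; in the hydrogen member's product, C3 is a methylene and C4 is the one stereocentre.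

Two barriers that lie 1.0 kcal/mol or less apart count as too close to call; the barriers are told in electronic energy, in the gas phase; both levels are asked on one set of geometries, optimised at B3LYP-D3(BJ)/def2-SVP; the two barriers have one kind of zero: the separated molecules. Each member's transition state is the exo one; the endo paths are not compared here.

The barriers at M06-2X/def2-TZVP are 24.7 kcal/mol for the nitro member and 29.9 kcal/mol for the hydrogen member, a gap of 5.2 kcal/mol with the nitro member as the lower.

The nitro member comes to a barrier of 25.2 kcal/mol at ωB97M-V/def2-TZVP, the hydrogen member to one of 30.1 kcal/mol, a gap of 4.9 kcal/mol with the nitro member as the lower.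

With the change of level the nitro member's barrier moves by +0.5 kcal/mol and the hydrogen member's by +0.2 kcal/mol; with its sign, as the hydrogen member's barrier less the nitro member's, the gap reads +5.2 kcal/mol and then +4.9 kcal/mol: a move of 0.3 kcal/mol.

For the 527 pairs counted in this class, which 530 reactions make up, the sizes of the moves have these medians: 0.5 kcal/mol for a barrier, 0.2 kcal/mol for a gap; for eight of ten gaps the move is 0.4 kcal/mol or less; of the 379 pairs whose gap is called at M06-2X/def2-TZVP, the order is kept at ωB97M-V/def2-TZVP by 361, turned round by none and too close to call for 18; the count holds this pair too.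

If a further pair of this class is in question, the gap at ωB97M-V/def2-TZVP is usually found within 0.4 kcal/mol of the gap at M06-2X/def2-TZVP; the barriers themselves move at least twice as far: 0.5 kcal/mol in the median against 0.2 kcal/mol; how true either level is lies outside these numbers.

With 0.3 kcal/mol, the move of this pair's gap lies within the 0.4 kcal/mol that eight of ten keep; the order of the two holds, with the nitro member the lower at M06-2X/def2-TZVP as at ωB97M-V/def2-TZVP.

How often such an estimate holds was counted on some computed cases of the class; for further cases it may hold less often.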